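`CC(=O)[C:8]#[N+:1][O-:6].C[C:3](CO)=[CH2:9]`

The ring in which the bonds change has five atoms at the transition state, C8, N1, O6, C9 and C3, and the step that builds it runs `CC(=O)[C:8]#[N+:1][O-:6].C[C:3](CO)=[CH2:9]>>CC(=O)[C:8]1=[N:1][O:6][CH2:9][C@@:3]1(C)CO`. Two partners stand on the left of the arrow. `CC(=O)[C:8]#[N+:1][O-:6]` is a nitrile oxide: C8 is triply bonded to N1, N1 bears a formal positive charge, O6 bears a formal negative charge, and an acetyl group is attached to C8. `[CH2:9]=[C:3](C)CO` is an alkene with a double bond between C3 and C9; C3 carries a methyl group and a hydroxymethyl group, and C9 is a methylene end with two hydrogens. The nitrile oxide supplies C8, N1 and O6 to that ring, and the alkene supplies C3 and C9. The two ends of each partner differ, and the drawing fixes which meets which: C8 is joined to C3, and O6 to C9. C8-C3 and O6-C9 are the two new bonds, and both form in the same step. C3-C9 drops to a single bond. C8-N1 is a triple bond on the left of the arrow and a double bond on the right. N1-O6 is drawn as a single bond on both sides, while the formal charges on N1 and O6 are absent from the right side. Nothing leaves, no bond is drawn as breaking, and no hydrogen changes its place.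

The product `CC(=O)[C:8]1=[N:1][O:6][CH2:9][C@@:3]1(C)CO` is a neutral five-membered ring in which O6 is bonded to N1 and to the methylene carbon C9. The acetyl group stays on C8 and the hydroxyl group stays on its side chain: no bond of either is among those that change. C3 now carries four carbon neighbours, C8, C9, the methyl carbon and the hydroxymethyl carbon, and it is a stereocentre, drawn here with one configuration.

Energies are electronic, at B3LYP-D3(BJ)/def2-SVP; the barrier is counted from the complex of the two partners; each number in a solvent rests on single points at the gas-phase geometries and is set against the gas phase; 0.5 kcal/mol or less counts as about the same. The calculation assigns this step a barrier of 15.1 kcal/mol in the gas phase. Acetonitrile raises the barrier by 0.6 kcal/mol in the conductor-like model and raises it by 0.5 kcal/mol in SMD: the second counts as about the same as in the gas phase. Toluene raises the barrier by 0.3 kcal/mol in the conductor-like model and raises it by 0.4 kcal/mol in SMD: both count as about the same as in the gas phase. Acetonitrile and toluene leave the barrier about where the other does, 0.3 kcal/mol apart, both in the conductor-like model. The charges are IAO charges. The labelled atoms are C8, N1 and O6 of the nitrile oxide and C3 and C9 of the alkene, at which C8-C3 and O6-C9 form, C3-C9 drops to a single bond and C8-N1 drops from a triple to a double bond. The labelled atoms bear 0.27 e less charge, whatever its sign, at the transition state than at the reactant end of the path. Take 100 steps computed alike whose labelled atoms bear over 0.10 e less charge, signs aside, at the transition state: acetonitrile in the conductor-like model lowers the barrier in 31 of them, leaves it about the same in 35 and raises it in 34; this step is among the 34 with the higher barrier; in SMD acetonitrile leaves this step's barrier about the same.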